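What a forecaster has to go on here is short: the structures, the bonds that change, the level and the medium. Energies, lengths and charges lie out of its sight. The reaction as drawn is `C[CH:2]=[C:1]=O.CN(C)c1ccc([CH:6]=[O:7])cc1>>CN(C)c1ccc([C@@H:6]2[C@@H:2](C)[C:1](=O)[O:7]2)cc1`. The step drawn here, read from left to right, is a [2+2] cycloaddition of a ketene with a carbonyl compound to a beta-lactone. Partner A is `C[CH:2]=[C:1]=O`, which bears C1 and C2, and partner B is `CN(C)c1ccc([CH:6]=[O:7])cc1`, which bears C6 and O7. Two bonds form, C2-C6 and C1-O7. C2 bears the methyl group. The drawn product holds a four-membered ring, and its benzene ring carries a dimethylamino group para to the point where the two rings join.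

The forecaster expected the two bonds to form in one step but to different degrees. The forecaster reasoned that C1 should be strongly electrophilic, because the cumulated oxygen would pull density away from it. It reasoned that O7 would be a decent nucleophile, and that the para dimethylamino group would feed density through the benzene ring into the carbonyl. Contact between O7 and C1 should therefore come at the start of the approach. C2 would then bring its nucleophilic character to bear and swing onto C6 to close C2-C6. The forecaster concluded that C1-O7 should be advanced at the transition state and that C2-C6 should still be long. The forecaster expected a real barrier above the complex of the two partners, since building the ring and twisting two pi systems out of conjugation should cost energy. The forecaster judged that the transition state would be central overall, with a product-like carbon-oxygen contact and a reactant-like carbon-carbon separation.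

The optimised saddle point can now be read bond by bond. The carbon-carbon contact sits in the calculation at C2-C6 at 2.52 Å at the transition state. The forecast of 2.40 Å for C2-C6 was 0.12 Å too short, which counts as a hit. The carbon-oxygen contact comes out at C1-O7 at 1.53 Å. The forecast of 1.75 Å for C1-O7 was 0.22 Å too long. The ring of the finished beta-lactone has C2-C6 at 1.55 Å at the product end of the path and C1-O7 at 1.37 Å.

Lengths alone leave open how much bonding each contact carries. Charges are IAO charges and bond orders are Wiberg bond orders in the IAO basis, at B3LYP-D3(BJ)/def2-SVP. On that scale, the bond order of C2-C6 at the transition state, 0.26, is smaller than that of C1-O7, 0.70. For the two bonds already present in the partners, the optimised structure has a C2-C1 bond order of 1.34 at the transition state and a C6-O7 bond order of 1.26. How far have the forming bonds come? C2-C6 has made 27% of its change in bond order, and C1-O7 has made 65% of its change in bond order. The two forming bonds have made 46% of their change in bond order on average. The blind forecast that the transition state would be central holds: this is a central transition state.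

How much charge crosses between the partners? Partner A has taken up 0.16 e of charge at the transition state, and partner B has given up 0.16 e of charge at the transition state. Atom by atom, the computed charges run from -0.35 e on C2 at the reactant end of the path to -0.29 e on C2 at the transition state. The central ketene carbon goes from 0.42 e on C1 at the reactant end of the path to 0.43 e on C1 at the transition state. On the other partner, the values are 0.24 e on C6 at the reactant end of the path and 0.16 e on C6 at the transition state. The oxygen there goes from -0.42 e on O7 at the reactant end of the path to -0.33 e on O7 at the transition state.

The frontier orbitals of the isolated partners come next. Partner A has the HOMO of partner A at -6.2 eV at B3LYP-D3(BJ)/def2-SVP and the LUMO of partner A at -1.0 eV at B3LYP-D3(BJ)/def2-SVP. Partner B has the HOMO of partner B at -5.7 eV at B3LYP-D3(BJ)/def2-SVP and the LUMO of partner B at -1.3 eV at B3LYP-D3(BJ)/def2-SVP. Between the two pairs, the gap from the HOMO of partner A to the LUMO of partner B at B3LYP-D3(BJ)/def2-SVP, 5.0 eV, is larger than the gap from the HOMO of partner B to the LUMO of partner A at B3LYP-D3(BJ)/def2-SVP, 4.7 eV.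

What does it cost to bring each partner into the shape it has at the saddle point? Energies are given in electronic energy at ωB97M-V/def2-TZVP//B3LYP-D3(BJ)/def2-SVP in the gas phase, unless something else is named, and a barrier is counted from the complex of the two partners. For the two shapes, the electronic distortion energy of partner A at B3LYP-D3(BJ)/def2-SVP in the gas phase, 29.6 kcal/mol, is larger than that of partner B, 7.3 kcal/mol. Against that cost stands an electronic interaction energy of -23.8 kcal/mol between the two distorted partners at the transition state at B3LYP-D3(BJ)/def2-SVP in the gas phase.

The two ends of the path are separated by a reaction energy of -24.7 kcal/mol in electronic energy between the minima at the two ends of the path at ωB97M-V/def2-TZVP//B3LYP-D3(BJ)/def2-SVP in the gas phase. How high is the climb between them? The barrier in electronic energy above the complex of the two partners in the gas phase, always with the saddle point and the minima on both sides as optimised at B3LYP-D3(BJ)/def2-SVP, comes to 19.6 kcal/mol at B3LYP-D3(BJ)/def2-SVP, 24.2 kcal/mol at M06-2X/def2-TZVP, 16.8 kcal/mol at PBE0-D3(BJ)/def2-SVP, 16.8 kcal/mol at PBE0-D3(BJ)/def2-TZVP and 24.5 kcal/mol at ωB97M-V/def2-TZVP. The blind forecast of 28.0 kcal/mol for the barrier in electronic energy above the complex of the two partners at ωB97M-V/def2-TZVP//B3LYP-D3(BJ)/def2-SVP in the gas phase was 3.5 kcal/mol too high.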